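In the reaction `N#C/[CH:7]=[CH:5]\[O:2][CH2:6][CH:3]=[CH2:1]>>N#C[C@H:7]([CH2:1][CH:3]=[CH2:6])[CH:5]=[O:2]`, the one group other than hydrogen on the six reacting atoms is the cyano group on C7. C7 carries one hydrogen beside that cyano group. Its neighbour C5 carries one hydrogen and the ether oxygen O2. On the other side of O2 stands the methylene carbon C6, which is joined to C3, a carbon with one hydrogen, and C3 is doubly bonded to C1, a terminal methylene carbon. The double bond between C7 and C5 is drawn with the cyano group and O2 cis to each other. The reactant is an open-chain ether with a cyano-substituted vinyl group on one side of the oxygen and an allyl group on the other.

The step drawn here, read from left to right, is a Claisen-type [3,3]-sigmatropic rearrangement of an allyl vinyl or allyl aryl ether, sulfide or amine.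

The chain of the reactant runs C7, C5, O2, C6, C3, C1, and its two ends are the atoms that become bonded. C7-C1 forms, a new carbon-carbon bond between the carbon with the cyano group and the terminal methylene carbon. O2-C6 breaks, and it is the one bond lost. The remaining four bonds of the chain change order, and the drawn structures show each change: C5-O2 rises to a double bond, C6-C3 rises to a double bond, C7-C5 drops to a single bond and C3-C1 drops to a single bond. No hydrogen moves, and the cyano group stays on C7.

The product is an open-chain molecule with an aldehyde group and a nitrile on the same carbon. C5 is now the aldehyde carbon, with O2 doubly bonded to it. C1 is now a methylene carbon bonded to C7, and C6 is now the terminal methylene carbon of an allyl group. C7 carries four different groups, namely hydrogen, cyano, the aldehyde group and that allyl group, and it is drawn with a defined configuration. At the saddle point the reacting atoms form a ring of six atoms, in the shape of a boat.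

At B3LYP-D3(BJ)/def2-SVP in the gas phase: electronic energies, counted from the minimum at the reactant end of the path; a bond's progress is the share made of its change in Wiberg bond order between the path's two ends. 30.9 kcal/mol is the barrier, -8.6 kcal/mol the reaction energy. At the saddle point C7-C1 measures 2.48 Å (bond order 0.28) and O2-C6 measures 2.12 Å (bond order 0.28). The 2,117 steps of its class, computed alike, have a median of 44% for how far the two forming and breaking bonds have come at the saddle point, and eight of ten lie between 37% and 54%; here it is 49% on the mean: this step lies inside that span. Of these steps the half with a reaction energy of -16.3 kcal/mol or under has its saddle points at a median of 41%, the other half at 46%: in this class the bonds have come less far at the saddle points of the more downhill steps; this step is of the less downhill half. Its class beside two others computed alike, in the order of their median reaction energies; each gives that median and the median of how far the bonds have come at the saddle points: a Curtius rearrangement, 165 steps: -47.7 kcal/mol, 35%; this step's class, 2,117 steps: -16.3 kcal/mol, 44%; an azide-tetrazole ring closure, 382 steps: +0.9 kcal/mol, 36%. Within 10 points of the median of this step's class: there lie eight of ten or more of its steps, and so much a next step of the class has to allow for; less far the more downhill that next step is. At the more reliable ωB97M-V/def2-TZVP the median reaction energy for the Curtius rearrangement would be about -56 kcal/mol in place of -47.7 kcal/mol. At ωB97M-V/def2-TZVP the median reaction energy for the azide-tetrazole ring closure would be about -5 kcal/mol in place of +0.9 kcal/mol, so over half of the steps counted for it are downhill, not uphill.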